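`C[N+:1](=[CH2:2])[N-:5]C(=O)C(F)(F)F.C/[CH:7]=[CH:4]\C=O>>C[N:1]1[CH2:2][C@@H:4](C=O)[C@@H:7](C)[N:5]1C(=O)C(F)(F)F`

`C[N+:1](=[CH2:2])[N-:5]C(=O)C(F)(F)F.C/[CH:7]=[CH:4]\[N+](=O)[O-]>>C[N:1]1[CH2:2][C@H:4]([N+](=O)[O-])[C@H:7](C)[N:5]1C(=O)C(F)(F)F`

Each of the two reactions drawn here, read from left to right, is a 1,3-dipolar cycloaddition of an azomethine imine to an alkene.

The single change between the two structures is the group on C4: a formyl group in the formyl member, a nitro group in the nitro member. The dipole, common to both members, is an azomethine imine built on the atoms C2, N1 and N5. C2 is a methylene end joined by a double bond to N1, which carries a methyl group and a formal positive charge; N5 carries the formal negative charge and a trifluoroacetyl group. The alkene has the double bond C4-C7: C7 bears a methyl group, C4 bears the varied group, and these two substituents stand cis across the double bond. In each member two bonds form, C2-C4 and N5-C7, so the two ends of the dipole are joined to the two alkene carbons. C2-N1 drops to a single bond, C4-C7 drops to a single bond, and the formal charges on N1 and N5 are gone. The varied group is attached directly to C4, an atom of the new C2-C4 bond. Each product is a saturated five-membered ring of N1, C2, C4, C7 and N5, a pyrazolidine. In it N1 keeps its methyl group, N5 its trifluoroacetyl group and C7 its methyl group, while C4 holds the formyl group or the nitro group of its member.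

Gaps of 1.0 kcal/mol or less are left uncalled; the zero of both barriers is the separated molecules; all barriers here are electronic energies in the gas phase; one set of geometries, from B3LYP-D3(BJ)/def2-SVP, serves both levels.

At M06-2X/def2-TZVP the calculation gives 7.1 kcal/mol for the formyl member and 8.3 kcal/mol for the nitro member; the gap is 1.2 kcal/mol, and the lower barrier is the formyl member's.

At ωB97M-V/def2-TZVP, the formyl member has a barrier of 6.7 kcal/mol and the nitro member one of 7.8 kcal/mol, a gap of 1.1 kcal/mol with the formyl member as the lower.

From M06-2X/def2-TZVP to ωB97M-V/def2-TZVP the formyl member's barrier moves by -0.4 kcal/mol and the nitro member's by -0.5 kcal/mol; the gap between the two, counted as the nitro member's barrier less the formyl member's, changes from +1.2 kcal/mol to +1.1 kcal/mol, by 0.1 kcal/mol.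

With 242 pairs of 267 reactions of this class counted, the same change of level moves a barrier by 0.7 kcal/mol in the median and a pair's gap by 0.2 kcal/mol, sizes without sign; eight of ten gaps move by 0.4 kcal/mol or less; the order that is called at M06-2X/def2-TZVP, in 189 pairs, stands at ωB97M-V/def2-TZVP in 182, is turned round in none and is too close to call in 7; this pair is among those counted.

Should a further pair of this class come up, the gap at ωB97M-V/def2-TZVP is usually found within 0.4 kcal/mol of the gap at M06-2X/def2-TZVP; a single barrier is another matter: its median move, 0.7 kcal/mol, is at least twice the gap's, 0.2 kcal/mol; none of these numbers says how accurate either level is.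

With 0.1 kcal/mol, the move of this pair's gap lies within the allowance of 0.4 kcal/mol; the formyl member has the lower barrier at M06-2X/def2-TZVP and at ωB97M-V/def2-TZVP alike: the order holds.

How often such an estimate holds was counted on some computed cases of the class; for further cases it may hold less often.

The members are compared by their exo transition states, and the endo ones are left out.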